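When this open-chain ylide snaps shut to a ring, how much of the new carbon-carbon bond is in place at the top of the climb?

Here is the step as drawn: `C[N+:1]([C-:9](c1cccc(F)c1)[CH:3]=[CH2:4])=[CH2:5]>>C[N:1]1[C:9](c2cccc(F)c2)=[CH:3][CH2:4][CH2:5]1`.

The step drawn here, read from left to right, is a 1,5-electrocyclisation of a C-vinyl azomethine ylide.

I start with the left side, as I would with any drawing on my desk. N1 carries a methyl group, a double bond to the methylene end C5 and a single bond to C9, and it bears the formal positive charge. C9 bears the formal negative charge. C9 also holds a phenyl ring with a fluorine in the meta position and a vinyl group, C3-C4, with C4 as its terminal carbon. On the right both formal charges are gone, and the product is a five-membered ring with the nitrogen in it.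

C5-C4 forms, and it is the one new bond. In the same step C9-C3 rises to a double bond, N1-C5 drops to a single bond, and C3-C4 drops to a single bond. The aryl ring stays on C9, which ends up in the new double bond.

How close do the two methylene ends come at the top, and what does the climb cost?

Bond orders are Wiberg bond orders in the IAO basis and charges are IAO charges, at B3LYP-D3(BJ)/def2-SVP.

The optimised saddle point has a C5-C4 distance of 2.45 Å at the transition state; the finished ring has a C5-C4 distance of 1.54 Å at the product end of the path. C5-C4 has covered 31% of the way to its product bond order at the transition state, with a bond order of 0.41 for C5-C4.

And the bonds along the chain? There the structure has a bond order of 1.43 for C9-C3, a bond order of 1.32 for N1-C5 and a bond order of 1.48 for C3-C4.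

Does charge shift at the two ends that meet? The calculation places -0.30 e on C5 at the reactant end of the path and -0.24 e on C5 at the transition state. For the other end it places -0.35 e on C4 at the reactant end of the path and -0.35 e on C4 at the transition state.

Where on the path does all this put the top? This is an early transition state, and the path has a single stage.

Now the energies: what follows is free energy (low modes after Grimme, 1 atm) at ωB97X-D/def2-TZVP on geometries from B3LYP-D3(BJ)/def2-SVP in the gas phase wherever nothing else is named, with each barrier counted from the minimum at the reactant end of the path.

For the climb the calculation gives a barrier of 7.9 kcal/mol in free energy (low modes after Grimme, 1 atm) above the minimum at the reactant end of the path at ωB97X-D/def2-TZVP//B3LYP-D3(BJ)/def2-SVP in the gas phase.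

And where does the step end? The computed step closes with a -44.7 kcal/mol reaction energy in free energy (low modes after Grimme, 1 atm) between the minima at the two ends of the path at ωB97X-D/def2-TZVP//B3LYP-D3(BJ)/def2-SVP in the gas phase.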